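A five-membered carbon ring carries a methyl group and a methyl ester on one ring carbon, and an isopropoxy group on the ring carbon next to it: `CO[C:5](=O)[C@:1]1(C)[CH:8]=[CH:2][CH:6]=[C:7]1OC(C)C>>CO[C:5](=O)[C@:7]1(OC(C)C)[C:1](C)=[CH:8][CH:2]=[CH:6]1`. As drawn, from left to right, this step is a [1,5]-sigmatropic shift of an acyl group around a cyclopentadiene ring.

The reactant, `CO[C:5](=O)[C@:1]1(C)[CH:8]=[CH:2][CH:6]=[C:7]1OC(C)C`, is a cyclopentadiene whose one saturated ring position is C1. That carbon has four carbon neighbours: the methyl carbon, the ester carbon C5, and the ring atoms C7 and C8. With four different groups around it, C1 is a stereocentre, and the drawing gives its configuration. C7 is the ring carbon that bears the isopropoxy oxygen, and it is double-bonded to C6. The second ring double bond joins C8 and C2. C6, C2 and C8 each carry one hydrogen, and these three hydrogens stay where they are throughout the step.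

The ester group travels as a unit, with C5 keeping its carbonyl oxygen and its methoxy group. C5-C1 breaks and C5-C7 forms, so the ester group passes from C1 to the neighbouring ring carbon C7. The double bonds of the ring shift in the same step: C7-C6 drops to a single bond, C2-C8 drops to a single bond, C1-C8 rises to a double bond, and C6-C2 rises to a double bond.

The product, `CO[C:5](=O)[C@@:7]1(OC(C)C)[CH:6]=[CH:2][CH:8]=[C:1]1C`, has its saturated ring position at C7, a new stereocentre bearing the ester group and the isopropoxy group side by side, while C1 keeps its methyl group as a carbon of the new C1-C8 double bond.

On geometries from B3LYP-D3(BJ)/def2-SVP throughout: electronic energies in the gas phase, with barriers from the reactant at its lowest located minimum. Between B3LYP/def2-SVP and B3LYP-D3(BJ)/def2-SVP this step's barrier moves by -0.4 kcal/mol: from 34.2 kcal/mol to 33.8 kcal/mol. In its class, 60 steps computed alike, the same change comes to +0.3 kcal/mol in the median and to between -0.4 kcal/mol and +1.2 kcal/mol in eight of ten: this step lies at the lower edge of that span. Between B3LYP/def2-SVP and B3LYP-D3(BJ)/def2-SVP the class's median move is small, +0.3 kcal/mol: on a next step of this class computed alike it is the allowance that counts: 0.9 kcal/mol around the barrier at B3LYP/def2-SVP with the median added, as in eight of ten or more of these steps. For this step too the sum came within the allowance: 34.5 kcal/mol, 0.7 kcal/mol from its barrier at B3LYP-D3(BJ)/def2-SVP.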